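What could the forecaster see, and what could it not? It had the drawn structures and the bonds that change, and it had no number of the calculation. The step as drawn is `O(c1ccc(cc1)C)C[C@H:7]([O:8][C:5](C)=[O:3])[CH2:4]NCC1(c2sccc2)CCCC1>>[C:5](=[O:8])([OH:3])C.c1c(C2(CCCC2)CN/[CH:4]=[CH:7]\COc2ccc(C)cc2)scc1`. As drawn, the step is a loss of acetic acid from an acetate.

In the reactant C7 bears O8 of the acetate group, and C4 beside it bears the nitrogen and H4. O3 is the carbonyl oxygen on C5. Between the two drawings O3-H4 forms, while O8-C7 and C4-H4 break. C5-O8 rises to a double bond, C5-O3 turns into a single bond, and C7-C4 turns into a double bond. Three things have to be known: how high the barrier is, how long O8-C7 is at the saddle point, and how long O3-H4 is there.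

The forecaster pictured O3 taking H4 from C4 in one cyclic transition state. It reasoned that a secondary C7 should lower the barrier. It reasoned that the aryloxymethyl group would withdraw electrons and disfavour positive charge on C7. It expected the nitrogen on C4 to do the same to a smaller degree. It expected the nitrogen lone pair to assist the loss of H4 and to stabilise the new double bond. It judged that these effects would roughly cancel and leave a barrier typical of a secondary acetate. The forecaster expected O8-C7 to be strongly stretched, with ion-pair character and positive charge on C7. It expected H4 to be shared between C4 and O3 and to sit a little nearer O3, since O3 should become strongly basic as acetate character develops.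

Now the calculation. The source of both energies and geometries is a neural network potential, OrbMol v2. The potential approximates ωB97M-V with def2-TZVPD. Electronic energies were corrected by a small network taught on related steps at the potential's target DFT level. Barriers count from the minimum at the start of the path, in gas-phase electronic energy.

How high, then, is the barrier? The calculation returns a barrier of 49.7 kcal/mol. The blind guess of 46.0 kcal/mol for the barrier lay 3.7 kcal/mol too low. And what is the energy balance of the step? The computed balance is an energy change of 2.6 kcal/mol from one end of the path to the other, where the products remain together as one complex. The barrier rests on a single initial conformer.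

A second measure of each bond is wanted beside its length. The Wiberg bond orders were computed with GFN2-xTB. The three bonds between heavy atoms that stay bonded carry a bond order of 1.41 for C5-O3 in the transition state, a bond order of 1.49 for C5-O8 and a bond order of 1.37 for C7-C4.

What of the bond that H4 leaves? It comes with a bond order of 0.46 for C4-H4. The optimised structures have C4-H4 measuring 1.10 Å at the reactant end of the path and a C4-H4 distance of 1.29 Å at the saddle point.

How stretched is the bond to O8? It carries a bond order of 0.29 for O8-C7. Its distances come to an O8-C7 distance of 1.45 Å at the path's start and an O8-C7 distance of 2.03 Å in the transition structure. The forecast of 2.15 Å for O8-C7 came out 0.12 Å too long.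

That leaves the new bond to H4. It carries a bond order of 0.34 for O3-H4. Its distances come to an O3-H4 distance of 0.98 Å at the end of the path and an O3-H4 distance of 1.34 Å at the saddle point. The forecast of 1.27 Å for O3-H4 ended up 0.07 Å too short. The guess that H4 would sit a little nearer O3 did not hold, as it lies slightly nearer C4 at this saddle point. Zero-point energy is not part of the electronic energies, while a hydrogen moves in this step. The drawing leaves out a hydrogen bond from a hydrogen on nitrogen to O3, present at the start.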